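In `[CH:9]#[N+:7][CH2-:8].N#C[C:6]1=[CH:5]CCC1>>N#C[C@@:6]12CCC[C@@H:5]1[CH:9]=[N:7][CH2:8]2`, the cyano group sits on C6, one end of the ring double bond of the alkene, and C5, the other end, bears one hydrogen. As drawn, from left to right, this step is a 1,3-dipolar cycloaddition of a nitrile ylide to an alkene. The alkene is a cyclopentene with a five-membered carbocycle: one methylene group is attached to C5, another to C6, and a third links those two. The nitrile ylide is a chain of three heavy atoms, C9, N7 and C8. C9 carries one hydrogen and a triple bond to N7, N7 bears the formal positive charge, and C8 is a methylene end with the formal negative charge. Hydrogen is the only substituent on C9 and C8. Each end of the chain bonds to one end of the alkene. C9-C5 forms between the two carbons that bear one hydrogen each. C8-C6 forms between the methylene end and the carbon with the cyano group. Two bonds form in this step, and C5-C6 drops to a single bond. The product has no formal charges and contains two rings: a new five-membered ring of C5, C6, C8, N7 and C9 is fused to the carbocycle, and the two rings share C5 and C6. N7 is doubly bonded to C9 in the new ring, so that ring is a cyclic imine. C6 now has four carbon neighbours, one of them the cyano carbon, and C5 and C6 are both drawn as stereocentres. Counted from the complex of the two partners: electronic energies, gas phase, geometries from B3LYP-D3(BJ)/def2-SVP throughout. The two molecules first bind to a complex that lies 6.3 kcal/mol below them at B3LYP-D3(BJ)/def2-SVP; from the separated molecules the saddle point stands at 0.7 kcal/mol: the barriers here count from the complex, where the climb starts. One caution: in a basis of this size each partner borrows the other's basis functions once the two are close, which lowers the complex and the transition state by a few kcal/mol against the separated molecules (basis-set superposition). Between B3LYP-D3(BJ)/def2-SVP and B3LYP-D3(BJ)/def2-TZVP this step's barrier moves by +0.9 kcal/mol: from 7.0 kcal/mol to 7.9 kcal/mol. For that change the class's median is +0.3 kcal/mol over 193 steps computed alike; eight of ten lie between -0.3 kcal/mol and +0.7 kcal/mol; this step lies over the upper end of that span. Between B3LYP-D3(BJ)/def2-SVP and B3LYP-D3(BJ)/def2-TZVP the class's median move is small, +0.3 kcal/mol: on a next step of this class computed alike it is the allowance that counts: 0.6 kcal/mol around the barrier at B3LYP-D3(BJ)/def2-SVP with the median added, as in eight of ten or more of these steps. For this step too the sum came within the allowance: 7.3 kcal/mol, 0.6 kcal/mol from its barrier at B3LYP-D3(BJ)/def2-TZVP; the allowance is the longer of the span's two sides, so a step beyond the span's nearer end can still lie within the allowance; taken as it is, the barrier at B3LYP-D3(BJ)/def2-SVP misses that at B3LYP-D3(BJ)/def2-TZVP by 0.9 kcal/mol; this step is itself among the 193 steps counted.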